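At the reactant end of the path, before any bond has started to change, the reaction stands as drawn: `C/[N:3]=[N+:9](\C)[N-:7]c1cccc(Cl)c1.C[C:6]#[CH:8]>>C[N:3]1[N:9](C)[N:7](c2cccc(Cl)c2)[CH:8]=[C:6]1C`. The step drawn here, read from left to right, is a 1,3-dipolar cycloaddition of an azimine to an alkyne. The azimine `C/[N:3]=[N+:9](\C)[N-:7]c1cccc(Cl)c1` is an open chain of three nitrogen atoms, N3, N9 and N7. N3 carries a methyl group and is joined to N9 by a double bond. N9, the central atom of the chain, carries a second methyl group and the formal positive charge. N7, at the other end of the chain, carries the formal negative charge and is bonded to an aryl group: a benzene ring with a chlorine atom meta to the ring carbon attached to N7. The alkyne `[CH:8]#[C:6]C`, propyne, offers two carbon atoms joined by a triple bond. C6 is the internal alkyne carbon and carries a methyl group; C8 is the terminal alkyne carbon and carries one hydrogen. Two bonds form between the two molecules. N3-C6 forms between the nitrogen that carries a methyl group and the alkyne carbon that carries a methyl group. N7-C8 forms between the nitrogen that carries the aryl group and the alkyne carbon that carries the hydrogen. Within the chain, N3-N9 drops to a single bond, and within the alkyne, C6-C8 drops to a double bond. N9-N7 is drawn as a single bond on both sides of the reaction. The product `C[C:6]1=[CH:8][N:7](c2cccc(Cl)c2)[N:9](C)[N:3]1C` is a ring of five atoms, running N3, N9, N7, C8, C6 and back to N3. Its three nitrogen atoms are drawn without formal charges, each with three single bonds, and C6-C8 is the one double bond of the ring. Every group stays on its atom: methyl groups on N3, N9 and C6, the aryl group on N7, and the hydrogen on C8. Between the two ends of the path lies the saddle point, where the reacting atoms N3, N9, N7, C8 and C6 form a ring of five atoms. A bond's progress is the share made of its change in Wiberg bond order from end to end of the path; the energies, electronic, in the gas phase, at B3LYP-D3(BJ)/def2-SVP, count from the complex of the two partners. 21.5 kcal/mol up to the saddle point, -42.0 kcal/mol from end to end of the path. At the saddle point N3-C6 measures 2.12 Å (bond order 0.36) and N7-C8 measures 2.16 Å (bond order 0.33). There the two forming bonds have come 32% of their way on the mean; in its class, 158 steps computed alike, the median is 30% and eight of ten lie between 28% and 32%: this step lies at the upper edge of that span, within a point of its end. Cut in two at their median reaction energy, -51.5 kcal/mol, these steps stand so: the more downhill half has its saddle points at a median of 29%, the other half at 30%: within a point of each other: in this class the two halves do not part; this step is of the less downhill half. From class to class: of the 87 classes computed alike, the third whose median reaction energies are the most downhill (-107.9 kcal/mol to -31.5 kcal/mol) has its classes' saddle points at a median of 27%, the middle third 39%, the third at the uphill end (-9.5 kcal/mol to +39.7 kcal/mol) 51%; this step's class, at -51.5 kcal/mol, is of the first third; for related steps textbooks know this direction, the more downhill the earlier the saddle point, as the Hammond postulate. Within 2 points of the median of this step's class: there lie eight of ten or more of its steps, and so much a next step of the class has to allow for.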